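`CC[NH:3][N:8]([OH:9])[CH:2]=[CH2:1]`

Two bonds have to be made, C1-H9 and N3-C2, and two have to be broken, O9-H9 and N8-N3. In the reactant `CC[NH:3][N:8]([OH:9])[CH:2]=[CH2:1]` the nitrogen N8 carries three groups: the hydroxyl group with O9 and H9, the vinyl group with C2 and C1, and the ethylamino nitrogen N3. In the product `CC[NH:3][CH:2]([CH3:1])[N:8]=[O:9]` the former H9 stands on C1, now a methyl carbon, and N3 is bonded to C2. As drawn, C2-C1 drops to a single bond and N8-O9 rises to a double bond, so N8 ends as the nitrogen of a nitroso group on C2. At the saddle point the reacting atoms form a ring of six atoms.

The saddle point and the minima on both sides were optimised at B3LYP-D3(BJ)/def2-SVP; every other level enters as a single point on those geometries. How high is the barrier of this step, and how far does the number differ from one level to another? A convention comes before any energy: unless something else is named, an energy here is an electronic energy at B3LYP-D3(BJ)/def2-SVP in the gas phase, and a barrier is counted from the minimum at the reactant end of the path. For the climb out of the reactant minimum the optimisation yields a barrier of 57.2 kcal/mol in electronic energy above the minimum at the reactant end of the path at B3LYP-D3(BJ)/def2-SVP in the gas phase. Leaving the dispersion term out, the calculation gives a barrier of 57.8 kcal/mol in electronic energy above the minimum at the reactant end of the path at B3LYP/def2-SVP//B3LYP-D3(BJ)/def2-SVP in the gas phase. The next level in the series returns a barrier of 54.9 kcal/mol in electronic energy above the minimum at the reactant end of the path at M06-2X/def2-TZVP//B3LYP-D3(BJ)/def2-SVP in the gas phase. The remaining single points yield a barrier of 54.7 kcal/mol in electronic energy above the minimum at the reactant end of the path at ωB97M-V/def2-TZVP//B3LYP-D3(BJ)/def2-SVP in the gas phase.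

What do the same four levels give for the energy between the two end minima? The geometry's own level has a reaction energy in electronic energy between the minima at the two ends of the path at B3LYP-D3(BJ)/def2-SVP in the gas phase that comes to -11.4 kcal/mol. The dispersion-free single points have a reaction energy in electronic energy between the minima at the two ends of the path at B3LYP/def2-SVP//B3LYP-D3(BJ)/def2-SVP in the gas phase that comes to -10.9 kcal/mol. Next stands a reaction energy in electronic energy between the minima at the two ends of the path at M06-2X/def2-TZVP//B3LYP-D3(BJ)/def2-SVP in the gas phase that comes to -10.8 kcal/mol. The series closes with a reaction energy in electronic energy between the minima at the two ends of the path at ωB97M-V/def2-TZVP//B3LYP-D3(BJ)/def2-SVP in the gas phase that comes to -12.2 kcal/mol.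

Now the shifts of the barrier against the geometry's own level, in the same order. As for the dispersion term, at B3LYP-D3(BJ)/def2-SVP, in electronic energy, the D3(BJ) dispersion term moves the barrier, counted from the minimum at the reactant end of the path, by 0.5 kcal/mol, which counts as about the same. Going from B3LYP-D3(BJ)/def2-SVP to M06-2X/def2-TZVP//B3LYP-D3(BJ)/def2-SVP, in electronic energy in the gas phase, lowers the barrier, counted from the minimum at the reactant end of the path, by 2.4 kcal/mol. Going from B3LYP-D3(BJ)/def2-SVP to ωB97M-V/def2-TZVP//B3LYP-D3(BJ)/def2-SVP, in electronic energy in the gas phase, lowers the barrier, counted from the minimum at the reactant end of the path, by 2.5 kcal/mol.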